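Start with the dipole, `C[N+:7](=[CH2:2])[N-:9]C(=O)C(F)(F)F`. Its carbon end, C2, is a methylene end with two hydrogens and no other group. Next to it stands N7, which has the formal positive charge and bears a methyl group. N9, the other end, has the formal negative charge and bears a carbonyl group that ends in a trifluoromethyl group. The partner is `C1CC1[C:8]#[CH:1]`. Its C1 carries one hydrogen, and its C8 carries a cyclopropyl ring.

The whole step as drawn is `C[N+:7](=[CH2:2])[N-:9]C(=O)C(F)(F)F.C1CC1[C:8]#[CH:1]>>C[N:7]1[CH2:2][CH:1]=[C:8](C2CC2)[N:9]1C(=O)C(F)(F)F`.

As drawn, from left to right, this step is a 1,3-dipolar cycloaddition of an azomethine imine to an alkyne.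

Which bonds change in the drawing? Two bonds form, C2-C1 and N9-C8. C2-N7 drops to a single bond. C1-C8 is triple in the alkyne and double in the product. The atoms N7, C2, C1, C8 and N9 close a five-membered ring.

Where do the energies of this step come from? The saddle point and the minima on both sides were optimised at B3LYP-D3(BJ)/def2-SVP. Every other level named here is a single point on those geometries. Two questions are open: what barrier does each level give, and how far does each stand from the geometry's own level?

Take the barrier at the level of the geometries. Unless something else is named, barriers are counted from the separated molecules and given in electronic energy, in the gas phase, at B3LYP-D3(BJ)/def2-SVP. For this step the calculation gives a 3.2 kcal/mol barrier in electronic energy above the separated molecules at B3LYP-D3(BJ)/def2-SVP in the gas phase.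

What do the single points give for the same saddle point? The first of them yields a 6.0 kcal/mol barrier in electronic energy above the separated molecules at M06-2X/6-31G(d)//B3LYP-D3(BJ)/def2-SVP in the gas phase. The next keeps the functional of that single point and has another basis set, and it yields an 8.8 kcal/mol barrier in electronic energy above the separated molecules at M06-2X/6-311+G(d,p)//B3LYP-D3(BJ)/def2-SVP in the gas phase. The last one brings in another functional on that basis set, and the step then has an 8.9 kcal/mol barrier in electronic energy above the separated molecules at ωB97X-D/6-311+G(d,p)//B3LYP-D3(BJ)/def2-SVP in the gas phase.

What about the two ends of the path, the reactants and the ring? The level of the geometries has a reaction energy that comes to -61.0 kcal/mol in electronic energy between the separate, relaxed molecules of the two sides at B3LYP-D3(BJ)/def2-SVP in the gas phase. The single points come in the same sequence, beginning with a reaction energy that comes to -64.1 kcal/mol in electronic energy between the separate, relaxed molecules of the two sides at M06-2X/6-31G(d)//B3LYP-D3(BJ)/def2-SVP in the gas phase. Next stands a reaction energy that comes to -57.6 kcal/mol in electronic energy between the separate, relaxed molecules of the two sides at M06-2X/6-311+G(d,p)//B3LYP-D3(BJ)/def2-SVP in the gas phase. The last entry is a reaction energy that comes to -59.7 kcal/mol in electronic energy between the separate, relaxed molecules of the two sides at ωB97X-D/6-311+G(d,p)//B3LYP-D3(BJ)/def2-SVP in the gas phase.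

How large is each shift of the barrier against the level of the geometries? Again the levels come in the same sequence.

In electronic energy in the gas phase, the change from B3LYP-D3(BJ)/def2-SVP to M06-2X/6-31G(d)//B3LYP-D3(BJ)/def2-SVP raises the barrier, counted from the separated molecules, by 2.8 kcal/mol. With the second basis set, in electronic energy in the gas phase, the change from B3LYP-D3(BJ)/def2-SVP to M06-2X/6-311+G(d,p)//B3LYP-D3(BJ)/def2-SVP raises the barrier, counted from the separated molecules, by 5.6 kcal/mol. For the last single point, in electronic energy in the gas phase, the change from B3LYP-D3(BJ)/def2-SVP to ωB97X-D/6-311+G(d,p)//B3LYP-D3(BJ)/def2-SVP raises the barrier, counted from the separated molecules, by 5.7 kcal/mol.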